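Start from the drawing, with the groups that sit on and next to the reacting carbons: `NN(O)[CH:5]([C-:1]=[NH2+:4])[CH2:6]O>>NN(O)/[CH:5]=[C:1](\[NH2:4])[CH2:6]O`. A carbon-carbon bond forms, a carbon-carbon bond breaks, a carbon-carbon single bond becomes a double bond and a carbon-nitrogen double bond becomes a single bond: this step and the other members of its class, steps that start from one molecule, taken from a public data set and computed anew, share this pattern of bonds. The class takes in which changing bonds share an atom and leaves out all else in a structure; in size the members go up to 9 non-hydrogen atoms.

The starting molecule is a short carbon chain built around C5. C5 holds one hydrogen and three neighbours: C1, C6 and a nitrogen that itself carries an amino group and a hydroxyl group. C6 is a methylene carbon with a hydroxyl group on it, and among the reacting atoms it is bonded to C5 alone. C1 has no hydrogen; its only neighbours are C5 and N4, and it is drawn with a formal negative charge. N4 is double-bonded to C1, holds two hydrogens and is drawn with a formal positive charge, so the molecule as a whole is neutral. In the step the C6-C5 bond breaks and the C6-C1 bond forms. At the saddle point C1, C5 and C6 form a three-membered ring, and N4 lies outside it. The C1-N4 bond drops to a single bond, and the C1-C5 bond rises to a double bond. The product is drawn with no formal charges: C1 now bears an amino group and the hydroxymethyl group, and C5 bears one hydrogen and the substituted nitrogen.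

B3LYP-D3(BJ)/def2-SVP, gas phase, for energies, geometries and harmonic frequencies alike; in this class one molecule passes through the saddle point, and both barriers count from the minimum at the reactant end of the path. The energy that vibrations keep at absolute zero, the zero-point energy, differs between starting point and saddle point: that difference is added to the electronic barrier. This step's barrier: 33.7 kcal/mol in electronic energy, 32.2 kcal/mol with zero-point energy; the correction is -1.5 kcal/mol. Among 114 steps of this class the correction runs from -2.2 kcal/mol to -1.3 kcal/mol in four cases of five, with -1.7 kcal/mol as its median; the step told here lies inside that range. A margin of 0.5 kcal/mol around the electronic barrier less 1.7 kcal/mol took in at least four in five of these steps: keep it for a further step. Here: 32.0 kcal/mol with the median correction, 32.2 kcal/mol by the calculation: 0.2 kcal/mol apart, inside the margin.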